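`O=c1o[cH:5][cH:9][cH:8][cH:3]1.C/[CH:1]=[CH:7]/Br>>C[C@@H:1]1[C@@H:5]2OC(=O)[C@@H:3]([CH:8]=[CH:9]2)[C@H:7]1Br`

`O=c1o[cH:5][cH:9][cH:8][cH:3]1.C/[CH:7]=[CH:1]/C>>C[C@@H:7]1[C@H:3]2C(=O)O[C@H:5]([CH:9]=[CH:8]2)[C@H:1]1C`

As drawn, from left to right, either reaction is a Diels-Alder reaction of a 2-pyrone with an alkene.

A single change separates the two structures: the group on C7 of the alkene is a bromine atom in the bromo member and a methyl group in the methyl member. The pyrone is the same molecule in both, a six-membered ring lactone. Its ring runs from the carbonyl carbon through the ring oxygen to C5, then on through C9, C8 and C3, and back to the carbonyl carbon. The alkene has its double bond between C7 and C1, and C1 bears a methyl group in both members. In both reactions two bonds form, C3-C7 and C5-C1, and no bond breaks outright. C7-C1 drops to a single bond, C3-C8 and C9-C5 drop to single bonds, and C8-C9 rises to a double bond. The changed group therefore stands directly on a reacting atom: C7 gains a bond to C3. Each product is a bicyclic lactone with C3 and C5 as bridgeheads, linked by the lactone unit, by C8 and C9, and by C7 and C1. Each product keeps its two groups on C7 and C1.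

Both media use one set of geometries, optimised in the gas phase; no lower barrier is named where the two lie within 1.0 kcal/mol; all barriers here are electronic energies from one level, B3LYP-D3(BJ)/def2-SVP; for either member a barrier is the height above the separated molecules.

In the gas phase the barrier is 18.6 kcal/mol for the bromo member and 17.9 kcal/mol for the methyl member: 0.7 kcal/mol apart, and so too close to call.

In a conductor-like polarizable continuum model of acetonitrile the calculation gives 19.6 kcal/mol for the bromo member and 18.0 kcal/mol for the methyl member, a gap of 1.6 kcal/mol with the methyl member as the lower.

The barriers move by +1.0 kcal/mol for the bromo member and by +0.1 kcal/mol for the methyl member between the gas phase and the conductor-like model of acetonitrile; with its sign, as the methyl member's barrier less the bromo member's, the gap reads -0.7 kcal/mol and then -1.6 kcal/mol: a move of 0.9 kcal/mol.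

Among 178 counted pairs that 125 reactions of the class form, the sizes of the moves have these medians: 0.6 kcal/mol for a barrier, 0.7 kcal/mol for a gap; for eight of ten gaps the move is 1.2 kcal/mol or less; the order that is called in the gas phase, in 128 pairs, stands in the conductor-like model of acetonitrile in 111, is turned round in none and is too close to call in 17; this pair is among those counted.

If a further pair of this class is in question, the gap in the gas phase carries over to the conductor-like model of acetonitrile as it is, within 1.2 kcal/mol in eight cases of ten; a single barrier moves no further here than a gap: 0.6 kcal/mol in the median against 0.7 kcal/mol; what is counted is what the change of medium does to a pair's gap, not the error of the continuum model.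

Here the gap moves by 0.9 kcal/mol, which is within the allowance of 1.2 kcal/mol; and an order that cannot be called in the gas phase is called in the conductor-like model of acetonitrile: the lower barrier is the methyl member's.

How often such an estimate holds was counted on some computed cases of the class; for further cases it may hold less often.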